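Take the drawing first, and look at which groups sit on the reacting atoms: `CC(=O)[N-:6][N+:9](C)=[CH2:2].C1CC1[CH:5]=[CH2:8]>>CC(=O)[N:6]1[N:9](C)[CH2:2][C@@H:5](C2CC2)[CH2:8]1`. As drawn, from left to right, this step is a 1,3-dipolar cycloaddition of an azomethine imine to an alkene. What do you find on the azomethine imine? Its three-atom chain runs C2, N9, N6. C2 is a methylene end, double-bonded to N9; N9 carries a methyl group and the formal positive charge; N6 carries an acetyl group and the formal negative charge. And the alkene? C8 is a methylene end, double-bonded to C5, and C5 carries one hydrogen and the cyclopropyl group. Now turn to the right-hand side, where you have one molecule with no formal charges. Which bonds are new? C2-C5 forms, and N6-C8 forms. Which are gone? The second bond of each double bond: C2-N9 drops to a single bond, and C5-C8 drops to a single bond. What has the product gained? It has a saturated ring of five atoms with its two nitrogens adjacent. You read that ring as N6, N9, C2, C5, C8, and C5 is drawn as a stereocentre with a defined configuration.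

Only the level of the energy changes: the geometries are those of B3LYP-D3(BJ)/def2-SVP; each reaction energy is taken between the separate, relaxed molecules of the two sides; the energies are electronic, in the gas phase. At B3LYP-D3(BJ)/def2-SVP this step's reaction energy is -46.3 kcal/mol; at B3LYP-D3(BJ)/def2-TZVP it is -38.3 kcal/mol, a shift of +8.0 kcal/mol. Over 238 counted steps of this class, the median shift is +8.8 kcal/mol, with eight of ten between +8.0 kcal/mol and +10.1 kcal/mol; this step is among those counted and lies at the lower end of that span. For a further step in this class, add 8.8 kcal/mol to the value at B3LYP-D3(BJ)/def2-SVP, and the result estimates its reaction energy at B3LYP-D3(BJ)/def2-TZVP, usually to within 1.3 kcal/mol, that span's farthest reach from its median; that margin is on the change of level alone. Worked on this step, -46.3 kcal/mol plus 8.8 kcal/mol makes -37.5 kcal/mol, where B3LYP-D3(BJ)/def2-TZVP gives -38.3 kcal/mol; 0.8 kcal/mol apart, inside the margin.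

How often such an estimate holds was counted on some computed cases of the class; for further cases it may hold less often.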